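`CC(C)[S@@:3](=O)[O:2][CH2:9][CH:4]=[C:1](C)C`

Exam question: how high is the barrier of the step below, and by how much does that number differ from one level of theory to the next?

In the reactant, S3 carries an isopropyl group, a doubly bonded oxygen and the bridging oxygen O2. From O2 the chain runs to the methylene carbon C9 and on to C4, and C4 is double-bonded to C1, which bears two methyl groups. The step as drawn is `CC(C)[S@@:3](=O)[O:2][CH2:9][CH:4]=[C:1](C)C>>CC(C)[S@:3](=O)([C:1](C)(C)[CH:4]=[CH2:9])=[O:2]`. Reading the two sides, C1-S3 forms and C9-O2 breaks. C4-C9 rises to a double bond, C1-C4 drops to a single bond, and O2-S3 rises to a double bond. The new carbon-sulfur bond therefore lands on the carbon with the two methyl groups, and the methylene end becomes a terminal alkene carbon.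

The step drawn here, read from left to right, is a [2,3] rearrangement of an allyl sulfinate to an allyl sulfone.

At the saddle point the reacting atoms form a ring of five atoms. That saddle point and the minima on both sides were optimised at B3LYP-D3(BJ)/def2-SVP, and every other level is a single point on those structures. How high does the saddle point lie, and where does the product stand against the reactant?

For this answer, unless something else is named, barriers are counted from the reactant at its lowest located minimum and given in electronic energy, in the gas phase, at B3LYP-D3(BJ)/def2-SVP. The calculation gives a 33.1 kcal/mol barrier at B3LYP-D3(BJ)/def2-SVP in the gas phase, in electronic energy, above the reactant at its lowest located minimum. For the overall step it has a reaction energy of 4.5 kcal/mol at B3LYP-D3(BJ)/def2-SVP in the gas phase, in electronic energy, between the reactant and the product, each at its lowest located minimum.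

What happens when the basis set is held and the functional is changed? This single point yields a 35.2 kcal/mol barrier at B3LYP/def2-SVP//B3LYP-D3(BJ)/def2-SVP in the gas phase, in electronic energy, above the reactant at its lowest located minimum. Beside it stands a reaction energy of 8.3 kcal/mol at B3LYP/def2-SVP//B3LYP-D3(BJ)/def2-SVP in the gas phase, in electronic energy, between the reactant and the product, each at its lowest located minimum. Set against B3LYP-D3(BJ)/def2-SVP, B3LYP/def2-SVP//B3LYP-D3(BJ)/def2-SVP raises the barrier, counted from the reactant at its lowest located minimum, by 2.1 kcal/mol; both barriers are in electronic energy in the gas phase.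

Next the functional is held and the basis set is changed. The step now has a 32.7 kcal/mol barrier at B3LYP-D3(BJ)/6-31G(d)//B3LYP-D3(BJ)/def2-SVP in the gas phase, in electronic energy, above the reactant at its lowest located minimum. The two ends of the step are separated by a reaction energy of 2.5 kcal/mol at B3LYP-D3(BJ)/6-31G(d)//B3LYP-D3(BJ)/def2-SVP in the gas phase, in electronic energy, between the reactant and the product, each at its lowest located minimum. Set against B3LYP-D3(BJ)/def2-SVP, B3LYP-D3(BJ)/6-31G(d)//B3LYP-D3(BJ)/def2-SVP moves the barrier, counted from the reactant at its lowest located minimum, by 0.4 kcal/mol: the two values count as about the same; both barriers are in electronic energy in the gas phase.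

What do the remaining levels give, each with its own functional and a basis set of its own choosing? One single point gives a 39.2 kcal/mol barrier at M06-2X/6-311+G(d,p)//B3LYP-D3(BJ)/def2-SVP in the gas phase, in electronic energy, above the reactant at its lowest located minimum. With it comes a reaction energy of 2.0 kcal/mol at M06-2X/6-311+G(d,p)//B3LYP-D3(BJ)/def2-SVP in the gas phase, in electronic energy, between the reactant and the product, each at its lowest located minimum. Set against B3LYP-D3(BJ)/def2-SVP, M06-2X/6-311+G(d,p)//B3LYP-D3(BJ)/def2-SVP raises the barrier, counted from the reactant at its lowest located minimum, by 6.1 kcal/mol; both barriers are in electronic energy in the gas phase.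

The final two levels share one basis set. The first of them returns a 34.1 kcal/mol barrier at ωB97M-V/def2-TZVP//B3LYP-D3(BJ)/def2-SVP in the gas phase, in electronic energy, above the reactant at its lowest located minimum, and for the overall step a reaction energy of -8.7 kcal/mol at ωB97M-V/def2-TZVP//B3LYP-D3(BJ)/def2-SVP in the gas phase, in electronic energy, between the reactant and the product, each at its lowest located minimum. The second returns a 34.1 kcal/mol barrier at ωB97X-D/def2-TZVP//B3LYP-D3(BJ)/def2-SVP in the gas phase, in electronic energy, above the reactant at its lowest located minimum, and for the overall step a reaction energy of -9.0 kcal/mol at ωB97X-D/def2-TZVP//B3LYP-D3(BJ)/def2-SVP in the gas phase, in electronic energy, between the reactant and the product, each at its lowest located minimum.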